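`CCOc1ccc(/[C:5]([N:3]=[N+:6]=[N-:9])=[N:1]\C)cc1`

Look first at C5 in the step `CCOc1ccc(/[C:5]([N:3]=[N+:6]=[N-:9])=[N:1]\C)cc1>>CCOc1ccc(-[c:5]2[n:3][n:6][n:9][n:1]2C)cc1`: it carries a benzene ring with an ethoxy group para to it, a single bond to N3 and a double bond to N1. The step drawn here, read from left to right, is an azide-tetrazole ring closure.

What sits at the two ends of the reacting chain in `CCOc1ccc(/[C:5]([N:3]=[N+:6]=[N-:9])=[N:1]\C)cc1`? On one side stands N1, which bears a methyl group and is otherwise joined to C5 alone. On the other side, N3 starts a row of three nitrogens, N3, N6 and N9, drawn with a formal plus charge on N6 and a formal minus charge on N9. You can count one carbon and four nitrogens in this stretch of the molecule, and the ethoxy group and the benzene ring stand outside it.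

Which atoms have to meet? N1 and N9, the outer end of the azide. N1-N9 forms, and it is the one new bond that the drawn structures demand. No bond breaks as drawn, nothing leaves and nothing is added, so reactant and product are isomers.

What happens at C5? Take one Kekulé drawing of the product: there C5-N3 rises to a double bond and N1-C5 drops to a single bond, as does N3-N6 further along the chain.

And what is new in `CCOc1ccc(-[c:5]2[n:3][n:6][n:9][n:1]2C)cc1`? A five-membered tetrazole ring made of C5, N3, N6, N9 and N1. C5 now bears the ethoxyphenyl group as a ring substituent, N1 bears its methyl group and the new bond to N9, and the formal charges of the azide are gone.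

Gas phase, electronic energies, barriers from the reactant at its lowest located minimum; the geometries come from B3LYP-D3(BJ)/def2-SVP. This step's barrier reads 13.4 kcal/mol at B3LYP/def2-SVP and 12.8 kcal/mol at B3LYP-D3(BJ)/def2-SVP, a move by -0.6 kcal/mol. The class's own record, 355 steps computed alike: a median move of -0.6 kcal/mol, eight of ten from -1.0 kcal/mol to -0.5 kcal/mol: this step lies inside that span. In eight of ten or more of these steps the class's median, added to the barrier at B3LYP/def2-SVP, gave the barrier at B3LYP-D3(BJ)/def2-SVP to within 0.4 kcal/mol: on a next step of the class computed alike allow for that much. For this step too the sum came within the allowance: 12.8 kcal/mol, 0.0 kcal/mol from its barrier at B3LYP-D3(BJ)/def2-SVP.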